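The two reactants are `C[N:6]=[C:5]=[CH2:7]` and `N=[C:8]=[CH2:3]`. In the first, N6 carries a methyl group and is doubly bonded to C5, which is doubly bonded in turn to C7, a terminal carbon bearing H7 and one further hydrogen. In the second, C8 stands between an imine nitrogen with one hydrogen and the methylene carbon C3. Both molecules are cumulated systems with a nitrogen at one side and a carbon at the other.

What has to change to give `[H]/N=[C:8](\[N:6](C)[C:5]#[CH:7])[CH3:3]`? N6-C8 forms, which joins the two molecules. C3-H7 forms and C7-H7 breaks, which turns C3 into a methyl carbon. As drawn, C5-C7 rises to a triple bond, N6-C5 drops to a single bond, and C3-C8 drops to a single bond. The atoms C3, H7, C7, C5, N6 and C8 make up a ring of six at the saddle point.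

How long are the three forming and breaking bonds there? The calculation gives 1.29 Å for C3-H7 and 2.36 Å for N6-C8 and 1.54 Å for C7-H7 at the transition state.

How far has each bond come? For this question, the charges are IAO charges and the bond orders are of Wiberg's kind, in the IAO basis, at B3LYP-D3(BJ)/def2-SVP on the data set's geometries. On the hydrogen held between the two carbons: C7-H7 has made 67% of its change in bond order at the transition state, and C3-H7 has made 60% of its change in bond order. For the bond that joins the heavy atoms, N6-C8 has made 21% of its change in bond order. The calculation finds that at the transition state, N6-C8 is less advanced than C7-H7, and that at the transition state, N6-C8 is less advanced than C3-H7.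

What has happened to the multiple bonds of the ring? The calculation gives a C5-C7 bond order of 2.19 at the transition state, an N6-C5 bond order of 1.66 and a C3-C8 bond order of 1.33.

Where does the charge sit around the hydrogen? The calculation puts 0.20 e on H7, -0.44 e on C7 and -0.45 e on C3. On the two atoms of the new heavy-atom bond it puts -0.33 e on N6 and 0.28 e on C8.

Does the saddle point look like the reactants or like the product? Over the ring, the three forming and breaking bonds have made 49% of their change in bond order on average at the transition state, and the transition state is central.

Now the energies can be asked for, and a word on their convention is needed: what follows is electronic energy at B3LYP-D3/TZVP in the gas phase wherever nothing else is named, with each barrier counted from the separate reactants, each as the data set optimised it on its own. The energies are the RGD1 data set's own, at B3LYP-D3/TZVP; the set assigned the saddle point to this reaction with a trained classifier and reports no path followed from it at a DFT level; bond orders and charges are ours, at B3LYP-D3(BJ)/def2-SVP on the data set's geometries.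

How high is the climb? The calculation gives a barrier of 42.8 kcal/mol in electronic energy at B3LYP-D3/TZVP in the gas phase (above the separate reactants, each as the data set optimised it on its own).

How do the two sides compare? The calculation gives a reaction energy of -15.1 kcal/mol in electronic energy at B3LYP-D3/TZVP in the gas phase (between the molecules of the two sides, each as the data set optimised it on its own).

And the way back, in which the product gives up its N6-C8 bond again? The calculation gives a 58.0 kcal/mol reverse barrier in electronic energy at B3LYP-D3/TZVP in the gas phase (above the product as the data set optimised it on its own).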